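Question: for the step `O=C(c1cc[c:5]([C:8](=O)[N:6]=[N+:9]=[N-:4])cc1)C(F)(F)F>>[N:4]#[N:9].O=C(c1cc[c:5]([N:6]=[C:8]=O)cc1)C(F)(F)F`, which bonds change, what barrier does the step carry, and where does that barrier stand among the steps of its class?

As drawn, from left to right, this step is a Curtius rearrangement.

The bond to be made is C5-N6, and the bonds to be broken are C5-C8 and N6-N9. Two further bonds change their order as drawn: C8-N6 rises to a double bond, and N9-N4, a double bond in the reactant, becomes a triple bond.

The reactant is an acyl azide built on a six-membered benzene ring. C5 is the ring carbon that carries the acyl azide group. C8 is the carbonyl carbon of that group: it bears one oxygen by a double bond, and C5 and N6 by single bonds. N6 is the inner nitrogen of the azide chain, bonded to C8 and doubly to N9. N9 carries the formal positive charge, and N4, at the end of the chain, carries the formal negative charge. The reacting atoms thus form one unbranched chain, running from C5 through C8, N6 and N9 to N4. Para to C5 on the ring stands a trifluoroacetyl group, a ketone carbonyl whose carbon bears the ring and a trifluoromethyl group; none of its atoms is a reacting atom.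

One molecule gives two. N9 and N4 leave as dinitrogen, which has no formal charges. The other product is an isocyanate: the ring now stands on N6 through C5, and C8 holds double bonds to both N6 and its oxygen.

Barriers from the reactant at its lowest located minimum, in electronic energy, in the gas phase, on geometries optimised at B3LYP-D3(BJ)/def2-SVP. This step's barrier reads 40.5 kcal/mol at B3LYP/def2-SVP and 40.9 kcal/mol at B3LYP-D3(BJ)/def2-SVP, a move by +0.4 kcal/mol. Among the 203 steps of its class computed alike the median move is +0.3 kcal/mol; between -0.2 kcal/mol and +0.6 kcal/mol lie eight of ten: this step lies inside that span. Between B3LYP/def2-SVP and B3LYP-D3(BJ)/def2-SVP the class's median move is small, +0.3 kcal/mol: on a next step of this class computed alike it is the allowance that counts: 0.5 kcal/mol around the barrier at B3LYP/def2-SVP with the median added, as in eight of ten or more of these steps. This step's own sum, 40.8 kcal/mol, misses its barrier at B3LYP-D3(BJ)/def2-SVP by 0.1 kcal/mol: within the allowance. With the geometries unchanged, a better level, ωB97M-V/def2-TZVP, gives this step a barrier of 31.7 kcal/mol.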